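`CC[C:2]1=[CH:4][CH:5]=[CH:3][S:1][C:9]1(C)C`

What happens, bond by bond, when this sulfur ring opens, and how much energy does that take?

Let us start with what the drawing tells us, before any energy comes in. C9 is bonded to S1 and carries two methyl groups. Its other ring neighbour, C2, carries an ethyl group. On the far side of S1 stands C3, and C3, C4 and C5 each carry one hydrogen. The reaction as drawn is `CC[C:2]1=[CH:4][CH:5]=[CH:3][S:1][C:9]1(C)C>>CC[C:2](/[CH:4]=[CH:5]\[CH:3]=[S:1])=[C:9](C)C`. The step drawn here, read from left to right, is a six-electron ring opening of a 2H-thiopyran, in which the bond from sulfur to the saturated ring carbon breaks, to an open-chain thiocarbonyl compound with a cis middle double bond.

Now read the bonds off the two sides of that drawing. S1-C9 breaks. C2-C4 and C5-C3 each drop to a single bond, while C9-C2, C4-C5 and S1-C3 each rise to a double bond.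

Before we look at any numbers, it helps to hear what a forecaster made of these structures alone. The forecaster reasoned that a sigma bond breaking with the pi system reorganising should run in a single stage through one transition state. It thought the open form would lie well above the closed ring, because a carbon-sulfur double bond should be a weak pi bond. It reasoned that such a climb should put the transition state late, with S1-C9 stretched a long way. The forecaster argued that a weak sigma bond to sulfur should lower the barrier, while the energy of the open form should keep a lower limit on it.

Now we can walk along the path, and two conventions come first. Energies are given in electronic energy at B3LYP-D3(BJ)/def2-SVP in the gas phase and a barrier is counted from the minimum at the reactant end of the path, unless something else is named. Charges are IAO charges and bond orders are Wiberg bond orders in the IAO basis.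

Take S1-C9 as the bond to watch: once 23% of the stretch of the path in which the bonds change lies behind, the electronic energy at B3LYP-D3(BJ)/def2-SVP in the gas phase has come to 14.0 kcal/mol above the minimum at the reactant end of the path; S1-C9 measures 2.19 Å (bond order 0.77). And where does S1-C9 reach its midpoint? S1-C9 is half changed at 47% of the stretch of the path in which the bonds change.

Where does the transition state lie? The transition state lies at 65% of that stretch. For the height of that saddle point, the calculation offers two figures. One is a 30.8 kcal/mol barrier above the minimum at the reactant end of the path, in electronic energy at ωB97M-V/def2-TZVP//B3LYP-D3(BJ)/def2-SVP in the gas phase. The other is a 22.6 kcal/mol barrier above the minimum at the reactant end of the path, in electronic energy at B3LYP-D3(BJ)/def2-SVP in the gas phase. The blind forecast of 31.0 kcal/mol for the barrier in electronic energy above the minimum at the reactant end of the path at B3LYP-D3(BJ)/def2-SVP in the gas phase proved 8.4 kcal/mol too high. On the position of the saddle point, the blind forecast that the transition state would be late holds: early or late is judged here by the bond order: the breaking bond has come 74% of its way at the transition state (early under 40%, late over 60%), which makes it late; the place on the way, in per cent of the stretch, is a second measure. The blind forecast that the path would run in one stage holds: along the path the bonds change in one stage.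

Back to S1-C9: once 100% of the stretch of the path in which the bonds change lies behind, the electronic energy at B3LYP-D3(BJ)/def2-SVP in the gas phase has come to 20.7 kcal/mol above the minimum at the reactant end of the path; S1-C9 measures 3.00 Å (bond order 0.08). The point at 100% of that stretch is not the path's end: its energy stands 2.5 kcal/mol above the minimum at the product end of the path. Overall, the calculation gives a reaction energy of 18.2 kcal/mol between the minima at the two ends of the path, in electronic energy at B3LYP-D3(BJ)/def2-SVP in the gas phase.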